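Which bonds have to be made, and which have to give way? Two bonds form in `C[C:5](C)=[C:1]=O.CC(=O)[C:3]#[CH:9]>>CC(=O)[C:3]1=[CH:9][C:1](=O)[C:5]1(C)C`: C5-C3 and C1-C9. Nothing is severed outright. C5-C1, drawn double on the left, drops to a single bond, and C9-C3, drawn triple on the left, is drawn double on the right. The step drawn here, read from left to right, is a [2+2] cycloaddition of a ketene with an alkyne to a cyclobutenone.

Check the atoms before trusting the arrow. C1 is the central carbon of the ketene, bonded to the oxygen and to C5. C5 carries two methyl groups. In the alkyne, C3 carries the acetyl group and C9 carries the hydrogen. The labels fix the pairing: C1 goes with C9, and C5 goes with C3. The drawn product has a four-membered ring. Its members, in order, are C3, C9, C1 and C5, and each substituent stays on its own carbon.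

But does a drawing of two new bonds say when each of them appears? It does not. A drawing gives no heights and no distances either, so those must come from the calculation. In what follows, energies are given in electronic energy at B3LYP-D3(BJ)/def2-SVP in the gas phase, unless something else is named, and a barrier is counted from the complex of the two partners. Also, the charges are IAO charges and the bond orders are of Wiberg's kind, in the IAO basis.

Where, then, does the transition state lie? The transition state comes at 14% of the stretch of the path in which the bonds change. Look there at C1 and C9, then at C5 and C3. 14% into the stretch of the path in which the bonds change, the electronic energy at B3LYP-D3(BJ)/def2-SVP in the gas phase stands at 25.0 kcal/mol above the complex of the two partners; C5-C3 is 2.81 Å long (bond order 0.11), C1-C9 is 1.86 Å long (0.44).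

How high is the barrier, counted honestly from the complex? The calculation finds a 25.0 kcal/mol barrier in electronic energy above the complex of the two partners at B3LYP-D3(BJ)/def2-SVP in the gas phase. Next to it stands a 30.0 kcal/mol barrier in electronic energy above the complex of the two partners at ωB97M-V/def2-TZVP//B3LYP-D3(BJ)/def2-SVP in the gas phase.

Which of the two new bonds has come further at that saddle point? At the transition state, C5-C3 is less advanced than C1-C9. And how far have the bond changes come on average? Judged by how far the bond changes have come at the transition state, 27% on average (under 40% early, over 60% late), the transition state is early; the per cent of the stretch says where it lies on the way, which is another measure.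

One snapshot proves little, so what of the whole path: do C5-C3 and C1-C9 change together, or one after the other? Along the path C5-C3 lags behind C1-C9. At what point is each of them half changed? C1-C9 is half changed at 16% of the stretch of the path in which the bonds change, and C5-C3 is half changed at 75% of that stretch. The path runs in two stages through a single transition state, with no minimum between them.

How long is C5-C3 at the point where it is half changed, and what has become of C1-C9 there? 75% into the stretch of the path in which the bonds change, the electronic energy at B3LYP-D3(BJ)/def2-SVP in the gas phase stands at 11.1 kcal/mol above the complex of the two partners; C5-C3 is 2.22 Å long (bond order 0.47), C1-C9 is 1.51 Å long (0.94). The point at 75% of that stretch is not the path's end: its energy stands 51.8 kcal/mol above the minimum at the product end of the path. For the whole step there is a reaction energy in electronic energy between the minima at the two ends of the path at B3LYP-D3(BJ)/def2-SVP in the gas phase that comes to -40.7 kcal/mol.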